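Let us begin with what sits on the reacting atoms, as drawn in `C/[N+:5]([CH2-:3])=[CH:4]\c1ccccc1` and `Cl[C:8]#[CH:1]`. In the ylide, N5 carries a methyl group and a formal positive charge, and it is bonded to both reacting carbons. C3 is a bare methylene end with a formal negative charge. C4 is double-bonded to N5 and bears one hydrogen and a phenyl group. In the alkyne, C8 bears the chlorine and C1 bears a hydrogen.

Each end of the ylide must reach a carbon of the triple bond. Two new bonds form and a ring of five atoms closes, with N5 in it. The alkyne has two different carbons, so there is a fork. One branch is `C/[N+:5]([CH2-:3])=[CH:4]\c1ccccc1.Cl[C:8]#[CH:1]>>C[N:5]1[CH2:3][C:8](Cl)=[CH:1][C@@H:4]1c1ccccc1`: C4-C1 forms, C3-C8 forms, and the chlorine ends up on the carbon bonded to C3. We call this the substituted carbon at unsubstituted carbon path. The other branch is `C/[N+:5]([CH2-:3])=[CH:4]\c1ccccc1.Cl[C:8]#[CH:1]>>C[N:5]1[CH2:3][CH:1]=[C:8](Cl)[C@@H:4]1c1ccccc1`: C4-C8 forms, C3-C1 forms, and the chlorine ends up on the carbon bonded to C4. We call this the substituted carbon at substituted carbon path. On both branches C4-N5 drops to a single bond, and the triple bond between C1 and C8 ends as a double bond.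

From these structures the forecaster reasoned that the ylide would donate from its filled orbital into the empty orbital of the alkyne. The forecaster argued that the phenyl group would spread the charge of C4 into the ring, which would leave C3 the more nucleophilic end. The forecaster thought that the chlorine would polarize the triple bond, and that the acceptor orbital would be larger on C1. Bonding C3 to C1 should then place negative character on C8, where the chlorine could stabilize it. The forecaster judged that chlorine beside the phenyl-bearing carbon would carry only a minor penalty. The forecaster expected that the substituted carbon at substituted carbon path would have the lower barrier.

Unless something else is named, an energy here is an electronic energy at ωB97M-V/def2-TZVP on geometries from B3LYP-D3(BJ)/def2-SVP in the gas phase and a barrier is counted from the separated molecules. The blind forecast that the substituted carbon at substituted carbon path would have the lower barrier does not hold: the barrier in electronic energy above the separated molecules at ωB97M-V/def2-TZVP//B3LYP-D3(BJ)/def2-SVP in the gas phase on the substituted carbon at substituted carbon path, -1.4 kcal/mol, and that on the substituted carbon at unsubstituted carbon path, -1.4 kcal/mol, are about the same.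

Now we walk each path to its saddle point. On both, the reacting atoms form a ring of five atoms at the transition state. Start at the saddle point of the path that joins C3 to C8 and C4 to C1: C3-C8 at the transition state of the substituted carbon at unsubstituted carbon path, 2.50 Å, is shorter than C4-C1, 2.61 Å. We want a bond order next. The bond orders are of Wiberg's kind, in the IAO basis, at B3LYP-D3(BJ)/def2-SVP. How far has each forming bond come on this path? At the transition state of the substituted carbon at unsubstituted carbon path, C3-C8 and C4-C1 are about equally far along.

The rival saddle point joins C3 to C1 and C4 to C8, and there C4-C8 at the transition state of the substituted carbon at substituted carbon path, 2.58 Å, and C3-C1, 2.56 Å, are about the same. The same question goes to this path. C3-C1 and C4-C8 are about equally far along at the transition state of the substituted carbon at substituted carbon path.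

Let us stand back and put the two saddle points next to each other. The transition state is early in both paths. The two paths are about the same in the mean share of their change in bond order that the two forming bonds have made and the synchronicity, all at the transition state.

We now set the two barriers side by side, and the barrier in electronic energy above the separated molecules at ωB97M-V/def2-TZVP//B3LYP-D3(BJ)/def2-SVP in the gas phase of the substituted carbon at unsubstituted carbon path and that of the substituted carbon at substituted carbon path lie 0.0 kcal/mol apart, which counts as about the same. The substituted carbon at unsubstituted carbon path and the substituted carbon at substituted carbon path lie too close to name a winner. Beside that stands a second pair of barriers: the barrier in electronic energy above the separated molecules at B3LYP-D3(BJ)/def2-SVP in the gas phase on the substituted carbon at substituted carbon path, -3.2 kcal/mol, and that on the substituted carbon at unsubstituted carbon path, -2.9 kcal/mol, are about the same. For the two products on the board, the reaction energy in electronic energy between the separate, relaxed molecules of the two sides at ωB97M-V/def2-TZVP//B3LYP-D3(BJ)/def2-SVP in the gas phase on the substituted carbon at substituted carbon path, -96.9 kcal/mol, and that on the substituted carbon at unsubstituted carbon path, -96.7 kcal/mol, are about the same.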